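`COc1cccc(CC[S@@H+:3][SiH2-:1])c1>>COc1cccc(CC[S:3][SiH3:1])c1`

`CCCCC[S@@H+:3][SiH2-:1]>>CCCCC[S:3][SiH3:1]`

The two reactions drawn here belong to one class: read from left to right, each is a shift of a hydrogen from sulfur to silicon in the Lewis adduct of a silylene with a single thiol molecule, the second half of the insertion into the S-H bond, computed in the gas phase.

The reacting core is identical in the 3-methoxyphenyl member and the propyl member: Si1 is bonded to S3 and carries two hydrogens and a formal negative charge, while S3 carries H3, a formal positive charge and a carbon chain. Two methylene carbons lead away from S3 in each molecule, and the one group that differs is attached to the end of that link. In both reactions the Si1-H3 bond forms and the S3-H3 bond breaks. H3 thereby passes from sulfur to the neighbouring silicon within one molecule. Si1 and S3 are joined by a single bond as drawn on both sides. In the 3-methoxyphenyl member the group at the end of the link is a benzene ring with a methoxy group meta to the point of attachment; in the propyl member it is a straight propyl chain, which completes an unbranched five-carbon chain on sulfur. The changed group sits on neither reacting atom and on no neighbour of one: two methylene carbons separate it from S3. Each product is a neutral molecule in which S3 carries its carbon chain and Si1, and Si1 carries three hydrogens, the former H3 among them.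

Both levels use one set of geometries, optimised at B3LYP-D3(BJ)/def2-SVP; gaps of 1.0 kcal/mol or less are left uncalled; the kind of energy and the medium stay the same throughout: electronic energy, in the gas phase; either member's barrier starts from the reactant at its lowest located minimum. At B3LYP/def2-SVP the barrier is 18.0 kcal/mol for the 3-methoxyphenyl member and 14.7 kcal/mol for the propyl member: the two lie 3.3 kcal/mol apart, and the propyl member has the lower barrier. For the 3-methoxyphenyl member the barrier at B3LYP-D3(BJ)/def2-SVP is 16.1 kcal/mol, for the propyl member it is 16.4 kcal/mol, a gap of 0.3 kcal/mol: too close to call. Between B3LYP/def2-SVP and B3LYP-D3(BJ)/def2-SVP the two barriers move by -1.9 kcal/mol (the 3-methoxyphenyl member) and +1.7 kcal/mol (the propyl member); the gap, the propyl member's barrier less the 3-methoxyphenyl member's, goes from -3.3 kcal/mol to +0.3 kcal/mol: a move of 3.6 kcal/mol. Taking the counted pairs of the class together, 157 pairs of 136 reactions, the sizes of the moves have these medians: 0.8 kcal/mol for a barrier, 0.8 kcal/mol for a gap; for eight of ten gaps the move is 2.2 kcal/mol or less; 72 of the pairs have a gap that is called at B3LYP/def2-SVP: at B3LYP-D3(BJ)/def2-SVP the order is kept in 31 of these, turned round in 7 and too close to call in 34; this pair is one of those counted. As for a further pair of this class, carry the gap over from B3LYP/def2-SVP to B3LYP-D3(BJ)/def2-SVP unchanged and allow 2.2 kcal/mol, which covers eight cases of ten; a barrier's own median move, 0.8 kcal/mol, does not exceed a gap's 0.8 kcal/mol; what is counted is what the change of level does to a pair's gap, not the error of either level. This pair's gap moves by 3.6 kcal/mol, beyond the allowance of 2.2 kcal/mol; the pair's order, called at B3LYP/def2-SVP, comes too close to call at B3LYP-D3(BJ)/def2-SVP.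

How often such an estimate holds was counted on some computed cases of the class; for further cases it may hold less often.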